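Two bonds have to break in `CCO[C:9]1=[C:2](C#N)[C:8](=[O:6])[C:5](=[O:4])[O:3]1>>CCO[C:9]([C:2](C#N)=[C:8]=[O:6])=[O:3].[C-:5]#[O+:4]`: O3-C5 and C5-C8, and none is drawn as forming. The step drawn here, read from left to right, is a loss of carbon monoxide from a furan-2,3-dione to an alpha-oxoketene.

Five atoms make up the ring of the reactant: O3, C5, C8, C2 and C9. C5 carries O4 and C8 carries O6, so two carbonyl groups stand next to each other in the ring, while C9 bears the ethoxy group and C2 the cyano group. Cut both bonds at C5 and that carbon walks off with O4 as carbon monoxide, with C5-O4 rising to a triple bond. C8-C2 rises to a double bond, which gives the ketene unit, with O6 still on C8. C2-C9 drops to a single bond and O3-C9 rises to a double bond, and that leaves an ester group at C9, with the ethoxy group still in place.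

Anyone wanting to make this ketene has plain questions. How high is the barrier of this step? How far does that number differ from one level of theory to another? And what does each level give for the energy between the two sides?

The saddle point and the minima on both sides were optimised at B3LYP-D3(BJ)/def2-SVP, and every other level here is a single point on those geometries. Unless something else is named, barriers are counted from the reactant at its lowest located minimum and given in electronic energy, in the gas phase, at B3LYP-D3(BJ)/def2-SVP.

Take the levels in turn, beginning with B3LYP/def2-SVP. Going from B3LYP-D3(BJ)/def2-SVP to B3LYP/def2-SVP//B3LYP-D3(BJ)/def2-SVP, in electronic energy in the gas phase, moves the barrier, counted from the reactant at its lowest located minimum, by 0.1 kcal/mol: the two values count as about the same. Next in line is M06-2X/def2-TZVP. Going from B3LYP-D3(BJ)/def2-SVP to M06-2X/def2-TZVP//B3LYP-D3(BJ)/def2-SVP, in electronic energy in the gas phase, moves the barrier, counted from the reactant at its lowest located minimum, by 0.0 kcal/mol: the two values count as about the same.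

Now the barriers themselves. On the geometries optimised at B3LYP-D3(BJ)/def2-SVP, the saddle point's and those of the minima on both sides, the barrier in electronic energy above the reactant at its lowest located minimum in the gas phase comes to 19.5 kcal/mol at B3LYP-D3(BJ)/def2-SVP, 19.4 kcal/mol at B3LYP/def2-SVP and 19.5 kcal/mol at M06-2X/def2-TZVP.

That leaves the energy between the ring on one side and the alpha-oxoketene and carbon monoxide on the other. The calculation arrives at a 13.7 kcal/mol reaction energy at B3LYP-D3(BJ)/def2-SVP in the gas phase, in electronic energy, between the separate, relaxed molecules of the two sides. Beside it stands a 10.2 kcal/mol reaction energy at B3LYP/def2-SVP//B3LYP-D3(BJ)/def2-SVP in the gas phase, in electronic energy, between the separate, relaxed molecules of the two sides. The last entry is a 7.0 kcal/mol reaction energy at M06-2X/def2-TZVP//B3LYP-D3(BJ)/def2-SVP in the gas phase, in electronic energy, between the separate, relaxed molecules of the two sides.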